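In `C[C:2]([CH:6]=[CH2:3])=[CH2:1]`, a methyl group sits on C2, an inner carbon of the chain of C1, C2, C6 and C3, while C1 and C3 are methylene ends. In `NC(=O)[CH:7]=[CH2:5]`, a carbamoyl group sits on C7, and C5 is a methylene end. The product as drawn is `C[C:2]1=[CH:6][CH2:3][C@@H:7](C(N)=O)[CH2:5][CH2:1]1`. The step drawn here, read from left to right, is a Diels-Alder reaction. The left side holds two separate molecules: isoprene, a diene with the double bonds C2-C1 and C3-C6, and acrylamide, whose double bond is C7-C5. The right side holds one molecule, a six-membered carbon ring with one double bond. On the product side, C3-C7 forms and C1-C5 forms, and these two new bonds join the partners. The double bonds of the left side are gone: C2-C1 drops to a single bond, C3-C6 drops to a single bond, and C7-C5 drops to a single bond. C6-C2 rises to a double bond. In the product, C7 bears the carbamoyl group and one hydrogen, and it is drawn as a stereocentre. C2 and C7 are separated by two ring atoms on either side: C6 and C3 on one, C1 and C5 on the other. Each reaction energy is taken between the separate, relaxed molecules of the two sides; electronic energies in the gas phase are used throughout; both levels are run on one set of geometries, from B3LYP-D3(BJ)/def2-SVP. For this step the calculation gives a reaction energy of -47.5 kcal/mol at B3LYP-D3(BJ)/def2-SVP and of -39.6 kcal/mol at B3LYP-D3(BJ)/def2-TZVP, a shift of +7.9 kcal/mol. For this class (4,069 counted steps), shifts run from +5.0 kcal/mol to +8.9 kcal/mol in eight cases of ten, with a median of +7.6 kcal/mol; this step, one of those counted, lies inside that span. For a further step of this class, the reaction energy at B3LYP-D3(BJ)/def2-TZVP is estimated as the one at B3LYP-D3(BJ)/def2-SVP plus 7.6 kcal/mol, allowing 2.6 kcal/mol, that span's farthest reach from its median; what the margin covers is the shift's spread among the counted steps, not the error of either level. Worked on this step, -47.5 kcal/mol plus 7.6 kcal/mol makes -39.9 kcal/mol, where B3LYP-D3(BJ)/def2-TZVP gives -39.6 kcal/mol; the two values lie 0.3 kcal/mol apart, inside the margin.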